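What could the forecaster see, and what could it not? It saw the structures, the bonds that change, the level and the medium, and it saw no number of the calculation. The reaction as drawn is `CC(C)(C)OC(=O)[CH:4]=[N+:3]=[N-:9].c1coc([C:7]#[CH:2])n1>>CC(C)(C)OC(=O)[C@H:4]1[N:3]=[N:9][CH:2]=[C:7]1c1ncco1`.

The step drawn here, read from left to right, is a 1,3-dipolar cycloaddition of a diazo compound to an alkyne.

Partner A is `CC(C)(C)OC(=O)[CH:4]=[N+:3]=[N-:9]`, which bears N3, C4 and N9, and partner B is `[CH:2]#[C:7]c1ncco1`, which bears C2 and C7. In partner A, C4 carries the ester group and is bonded to N3, and N3 is bonded to the terminal N9. In partner B, C7 carries the oxazole ring and C2 is the terminal alkyne carbon. Two bonds form, C4-C7 and N9-C2, and they close a ring of five atoms: C4, N3, N9, C2 and C7.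

What can be reasoned from that much? The forecaster thought partner A electron-poor and partner B only moderately activated by its oxazole ring. It reasoned that these two features should set the height of the barrier. The forecaster reasoned that C4 would be the nucleophilic end of the dipole and N9 the electrophilic end. It reasoned that C2 would be the more nucleophilic alkyne carbon, a premise that is probably mistaken since the oxazole's C=N should make C2 the electrophilic one, and that C4 would attack C7. From that premise the forecaster concluded that the two polarisations would match and that N9-C2 would be the longer forming bond at the transition state. It judged that both forming bonds would stay far from their final lengths and that the transition state would be early.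

Each of these claims needs a number, and the height of the climb comes before the rest. The level is ωB97M-V/def2-TZVP//B3LYP-D3(BJ)/def2-SVP in the gas phase, the energies are given in electronic energy and a barrier is counted from the separated molecules, unless something else is named. With the saddle point and the minima on both sides kept as optimised at B3LYP-D3(BJ)/def2-SVP, the barrier in electronic energy above the separated molecules in the gas phase comes to 11.8 kcal/mol at B3LYP-D3(BJ)/def2-SVP, 10.7 kcal/mol at B3LYP-D3(BJ)/6-31G(d), 16.1 kcal/mol at M06-2X/6-311+G(d,p), 15.1 kcal/mol at ωB97X-D/def2-SVP and 16.1 kcal/mol at ωB97M-V/def2-TZVP. The blind forecast of 17.5 kcal/mol for the barrier in electronic energy above the separated molecules at ωB97M-V/def2-TZVP//B3LYP-D3(BJ)/def2-SVP in the gas phase came out 1.4 kcal/mol too high, which counts as a hit.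

What has to be paid to reach the saddle point, and what is paid back there? The 20.5 kcal/mol of electronic energy to distort partner A, the 11.2 kcal/mol of electronic energy to distort partner B and the electronic interaction energy of -19.9 kcal/mol between them add up to the barrier of 11.8 kcal/mol in electronic energy above the separated molecules at B3LYP-D3(BJ)/def2-SVP in the gas phase. And what lies at the other end of the path? The calculation gives a reaction energy of -53.2 kcal/mol in electronic energy between the separate, relaxed molecules of the two sides at ωB97M-V/def2-TZVP//B3LYP-D3(BJ)/def2-SVP in the gas phase. The path has a single stage.

Next the geometry has to be checked, one forming bond at a time. The optimised saddle point has C4-C7 at 2.26 Å at the transition state. The forecast of 2.25 Å for C4-C7 came out 0.01 Å too short, which counts as a hit. Across the other gap the same structure has N9-C2 at 2.17 Å. The forecast of 2.60 Å for N9-C2 came out 0.43 Å too long.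

A length means little without its end point, so what are the two bonds in the product? The product end of the path has C4-C7 at 1.50 Å at the product end of the path and N9-C2 at 1.42 Å.

How far has the bonding itself moved? The bond orders are of Wiberg's kind, in the IAO basis and the charges are IAO charges, at B3LYP-D3(BJ)/def2-SVP. The saddle point carries C4-C7 with a bond order of 0.29 at the transition state and N9-C2 with a bond order of 0.33. Within the partners, the computed structure has C4-N3 with a bond order of 1.27, C7-C2 with a bond order of 2.45 and N3-N9 with a bond order of 2.29. C4-C7 has made 29% of its change in bond order, and N9-C2 has made 29% of its change in bond order. On average the two forming bonds stand at 29% of their change in bond order. The blind forecast that the transition state would be early holds: the transition state is early.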